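A: In `Cc1ccc([C:6]2=[CH:2][O:9][C:3]2(C)C)cc1>>Cc1ccc([C:6]([CH:2]=[O:9])=[C:3](C)C)cc1` the bond that has to break is O9-C3. O9-C2 rises to a double bond, C6-C3 rises to a double bond, and C2-C6 drops to a single bond. The four-membered ring of the reactant opens.

B: And the group that is changed between the two reactions?

A: It stands on C6, and C6 is bonded to C3, the carbon that loses O9. One member carries a 4-methylphenyl group there, `Cc1ccc([C:6]2=[CH:2][O:9][C:3]2(C)C)cc1`. The other carries a propanoyl group, `CCC(=O)[C:6]1=[CH:2][O:9][C:3]1(C)C`. The ring and its two methyl groups on C3 are the same in both.

B: The change sits one atom away from the breaking bond, then. What does it do to the barrier? How far has O9-C3 come at each transition state? And what charge do the two ends of that bond carry there?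

A: Energies need their convention: the level is ωB97M-V/def2-TZVP//B3LYP-D3(BJ)/def2-SVP in the gas phase and the energies are given in electronic energy, unless something else is named; a barrier is counted from the reactant at its lowest located minimum. With the group on C6 as the one change, the calculation gives this for the barrier: from the propanoyl member to the 4-methylphenyl member the barrier in electronic energy above the reactant at its lowest located minimum at ωB97M-V/def2-TZVP//B3LYP-D3(BJ)/def2-SVP in the gas phase goes up by 4.9 kcal/mol, from 23.5 kcal/mol to 28.4 kcal/mol.

B: Now the saddle points, one at a time. How far has O9-C3 come in each?

A: For the bond orders and charges, charges are IAO charges and bond orders are Wiberg bond orders in the IAO basis, at B3LYP-D3(BJ)/def2-SVP. O9-C3 stands at 63% of its change in bond order at the transition state of the propanoyl member, and O9-C3 stands at 58% of its change in bond order at the transition state of the 4-methylphenyl member.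

B: Where does that place each transition state on its path?

A: The transition state of the propanoyl member is late, and the transition state of the 4-methylphenyl member is central.

B: O9 is the atom that leaves C3. What charge does it carry at each saddle point?

A: The charge on O9 at the transition state of the propanoyl member, -0.45 e, and that at the transition state of the 4-methylphenyl member, -0.46 e, are about the same.

B: Where does each step end?

A: For the computed end points, the reaction energy in electronic energy between the reactant and the product, each at its lowest located minimum at ωB97M-V/def2-TZVP//B3LYP-D3(BJ)/def2-SVP in the gas phase for the propanoyl member, -12.9 kcal/mol, is higher than that for the 4-methylphenyl member, -16.8 kcal/mol.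

B: What do the barriers look like at the level of the geometries?

A: In the calculation, the barrier in electronic energy above the reactant at its lowest located minimum at B3LYP-D3(BJ)/def2-SVP in the gas phase for the propanoyl member, 19.7 kcal/mol, is lower than that for the 4-methylphenyl member, 24.7 kcal/mol.

B: That leaves C3, the other end of the breaking bond, one atom from the group that was changed. What charge sits there at each saddle point?

A: The charge on C3 at the transition state of the propanoyl member, 0.31 e, is more positive than that at the transition state of the 4-methylphenyl member, 0.27 e.

B: Does the charge on C3 at the transition state go along with the barrier here?

A: In this pair the lower barrier in electronic energy above the reactant at its lowest located minimum at ωB97M-V/def2-TZVP//B3LYP-D3(BJ)/def2-SVP in the gas phase goes with the more positive charge on C3 at the transition state.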